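We begin with the ring in which the bonds change: at the transition state of `C=C/[CH:6]=[N+:8](/C)[O-:5].C[C:2](C)=[CH:7]CC#N>>C=C[C@@H:6]1[N:8](C)[O:5][C@H:7](CC#N)[C:2]1(C)C` the reacting atoms C6, N8, O5, C7 and C2 form a ring of five atoms, and this transition state is exo, with the cyanomethyl group as the reference group on the alkene. The step drawn here, read from left to right, is a 1,3-dipolar cycloaddition of a nitrone to an alkene.

Let us read the partners on the board. In `C=C/[CH:6]=[N+:8](/C)[O-:5]` C6 carries a vinyl group and a double bond to N8, while N8 carries a methyl group and O5, with a formal positive charge on N8 and a formal negative charge on O5. In `C[C:2](C)=[CH:7]CC#N` C2 carries two methyl groups and a double bond to C7, and C7 carries the cyanomethyl group. Two bonds form, C6-C2 and O5-C7. C6-N8 drops to a single bond, and C2-C7 drops to a single bond as well. In the product `C=C[C@@H:6]1[N:8](C)[O:5][C@H:7](CC#N)[C:2]1(C)C` the vinyl group stays on C6, the cyanomethyl group stays on C7, and both methyl groups stay on C2.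

The saddle point and the minima on both sides are optimised at B3LYP-D3(BJ)/def2-SVP in gas phase, and every other level here is a single point on those geometries. What does each of those levels do to the barrier of this step? How high is the barrier at each of them? And what reaction energy does each level give? We agree on one convention: energies are given in electronic energy at B3LYP-D3(BJ)/def2-SVP in the gas phase and a barrier is counted from the separated molecules, unless something else is named.

We take the shifts one at a time, starting with the first single point. Going from B3LYP-D3(BJ)/def2-SVP to B3LYP/6-31G(d)//B3LYP-D3(BJ)/def2-SVP, in electronic energy in the gas phase, raises the barrier, counted from the separated molecules, by 12.2 kcal/mol. We keep the name of the method and take another basis set: going from B3LYP-D3(BJ)/def2-SVP to B3LYP/def2-SVP//B3LYP-D3(BJ)/def2-SVP, in electronic energy in the gas phase, raises the barrier, counted from the separated molecules, by 12.2 kcal/mol. Now we turn to the other method on the board: going from B3LYP-D3(BJ)/def2-SVP to ωB97X-D/6-311+G(d,p)//B3LYP-D3(BJ)/def2-SVP, in electronic energy in the gas phase, raises the barrier, counted from the separated molecules, by 4.8 kcal/mol. Its second basis set comes next: going from B3LYP-D3(BJ)/def2-SVP to ωB97X-D/def2-TZVP//B3LYP-D3(BJ)/def2-SVP, in electronic energy in the gas phase, raises the barrier, counted from the separated molecules, by 7.4 kcal/mol.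

Now the barriers themselves, from the geometry's own level onward in the same order: the barrier in electronic energy above the separated molecules in the gas phase, always with the saddle point and the minima on both sides as optimised at B3LYP-D3(BJ)/def2-SVP, comes to 12.8 kcal/mol at B3LYP-D3(BJ)/def2-SVP, 25.0 kcal/mol at B3LYP/6-31G(d), 25.0 kcal/mol at B3LYP/def2-SVP, 17.6 kcal/mol at ωB97X-D/6-311+G(d,p) and 20.2 kcal/mol at ωB97X-D/def2-TZVP.

We turn to the two ends of the step and write a new column on the board. The geometry's own level opens it with a reaction energy of -24.3 kcal/mol in electronic energy between the separate, relaxed molecules of the two sides at B3LYP-D3(BJ)/def2-SVP in the gas phase. Beneath that entry we write a reaction energy of -14.7 kcal/mol in electronic energy between the separate, relaxed molecules of the two sides at B3LYP/6-31G(d)//B3LYP-D3(BJ)/def2-SVP in the gas phase. Then comes a reaction energy of -13.5 kcal/mol in electronic energy between the separate, relaxed molecules of the two sides at B3LYP/def2-SVP//B3LYP-D3(BJ)/def2-SVP in the gas phase. The calculation continues with a reaction energy of -28.4 kcal/mol in electronic energy between the separate, relaxed molecules of the two sides at ωB97X-D/6-311+G(d,p)//B3LYP-D3(BJ)/def2-SVP in the gas phase. The entry that closes the column is a reaction energy of -26.2 kcal/mol in electronic energy between the separate, relaxed molecules of the two sides at ωB97X-D/def2-TZVP//B3LYP-D3(BJ)/def2-SVP in the gas phase.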